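One group differs, and only one: the 3-pyridyl member starts from `OSc1cccnc1`, the cyanomethyl member from `N#CCSO`, and each meets acetylene, `C#C`. I write both steps out with their labels: `[CH:1]#[CH:7].c1cncc([S:5][OH:4])c1>>c1cncc([S@:5]([CH:7]=[CH2:1])=[O:4])c1` and `[CH:1]#[CH:7].N#CC[S:5][OH:4]>>N#CC[S@@:5]([CH:7]=[CH2:1])=[O:4]`. The group stands on S5. In the 3-pyridyl member, S5 carries a carbon of a six-membered ring with one nitrogen in it. In the cyanomethyl member, S5 carries a methylene carbon, and that carbon bears the cyano group. Now I read the bonds. C7-S5 forms. C1-H4 forms. O4-H4 breaks. So two bonds form and one breaks, and the changed group stands directly on an atom that gains a bond. O4 stays on S5 throughout. My questions are now clear. How high is the barrier in each member? How far has each bond come at the transition state? Where does each step end?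

I need energies now. Here the level is ωB97M-V/def2-TZVP//B3LYP-D3(BJ)/def2-SVP in the gas phase, energies are told in electronic energy and a barrier is measured from the separated molecules, save where something else is named. For the swap on S5, going from the 3-pyridyl member to the cyanomethyl member raises the barrier in electronic energy above the separated molecules at ωB97M-V/def2-TZVP//B3LYP-D3(BJ)/def2-SVP in the gas phase by 3.0 kcal/mol, from 13.5 kcal/mol to 16.5 kcal/mol.

Next I go to the two transition states, one bond at a time. The bond orders are of Wiberg's kind, in the IAO basis, at B3LYP-D3(BJ)/def2-SVP. I start with C7-S5, the bond at the atom that carries the group. How far has it come in each member? Then O4-H4, the bond at the neighbour of S5. Then C1-H4, on the other carbon of acetylene. And how evenly do the three change? I set the two members side by side. The two members are about the same in the mean share of their change in bond order that the three forming and breaking bonds have made, the share of its change in bond order that C1-H4 has made, the share of its change in bond order that C7-S5 has made, the share of its change in bond order that O4-H4 has made and the synchronicity, all at the transition state.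

Now each member's own hydrogen transfer. H4 passes from O4 to C1. Which of those two bonds has come further? O4-H4 and C1-H4 are about equally far along at the transition state of the 3-pyridyl member. I ask the same of the other member. At the transition state of the cyanomethyl member, O4-H4 and C1-H4 are about equally far along.

Now the end of the path. Each product has a vinyl group on S5, and O4 is doubly bonded to S5. How do the two steps compare overall? The reaction energy in electronic energy between the separate, relaxed molecules of the two sides at ωB97M-V/def2-TZVP//B3LYP-D3(BJ)/def2-SVP in the gas phase for the 3-pyridyl member, -30.6 kcal/mol, and that for the cyanomethyl member, -30.6 kcal/mol, are about the same.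

One check remains. How far does the effect hang on the level? The barrier in electronic energy above the separated molecules at B3LYP-D3(BJ)/def2-SVP in the gas phase for the 3-pyridyl member, 8.1 kcal/mol, is lower than that for the cyanomethyl member, 10.4 kcal/mol.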